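Start at the reactant end of the path, where no bond has started to change yet and everything stands as on the left of this scheme: `C[C:9](C)=[C:6]=O.CO[C:4]#[C:8]C>>CO[C:4]1=[C:8](C)[C:9](C)(C)[C:6]1=O`. The step drawn here, read from left to right, is a [2+2] cycloaddition of a ketene with an alkyne to a cyclobutenone.

Note to self, go through the left side atom by atom. The ketene is `C[C:9](C)=[C:6]=O`. C9 is double-bonded to C6, and C6 is double-bonded to the oxygen. C9 carries two methyl groups, and C6 carries no group at all beyond C9 and that oxygen. The alkyne is `CO[C:4]#[C:8]C`. C4 and C8 share the triple bond. C4 carries a methoxy group, attached through its oxygen, and C8 carries a methyl group. So none of the four reacting carbons bears a hydrogen, and each alkyne end has one substituent.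

Now the right side, `CO[C:4]1=[C:8](C)[C:9](C)(C)[C:6]1=O`. Its ring has four members, all of them carbon. Going round by label: C4, C8, C9, C6, and back to C4.

What has to change to get there? Two bonds form, both between the two molecules, and no bond breaks. C9-C8 forms: it joins the ketene carbon with the two methyl groups to the alkyne carbon with the methyl group. C6-C4 forms: it joins the ketene carbon that holds the oxygen to the alkyne carbon with the methoxy group. C9-C6 drops to a single bond. C4-C8 is triple on the left and drawn double on the right, so it stays the one carbon-carbon double bond of the ring. The carbon-oxygen double bond at C6 stands on both sides of the arrow.

Substituents in the product, for later reference. C9 now has four carbon neighbours: its two methyl groups, C8 and C6. C8 keeps its methyl group and C4 keeps its methoxy group, one on each end of the ring double bond. The carbonyl carbon C6 has C4 as a neighbour, so the methoxy-bearing carbon sits right next to the carbonyl group. The three methyl groups on carbon and the methoxy group change none of their own bonds in this step.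

Counted from the complex of the two partners, the energies are electronic, at B3LYP-D3(BJ)/def2-SVP in the gas phase; how far a bond has come is measured by the share made of its change in Wiberg bond order from end to end of the path. The step has a barrier of 19.7 kcal/mol and a reaction energy of -51.6 kcal/mol. The saddle point in numbers: C9-C8 2.88 Å (bond order 0.10) and C6-C4 1.80 Å (bond order 0.48). At the saddle point the two forming bonds have come 29% of their way on the mean; its class, 39 steps computed alike, has a median of 42%, with eight of ten from 29% to 46%: this step lies at the lower edge of that span, within a point of its end. Up to a reaction energy of -40.0 kcal/mol, their median, these steps make up the more downhill half, with saddle points at a median of 36%; the other half at 45%: in this class the bonds have come less far at the saddle points of the more downhill steps; this step is of the more downhill half. From class to class: of the 154 classes computed alike, the third whose median reaction energies are the most downhill (-108.0 kcal/mol to -35.0 kcal/mol) has its classes' saddle points at a median of 26%, the middle third 39%, the third at the uphill end (-10.0 kcal/mol to +38.3 kcal/mol) 51%; this step's class, at -40.0 kcal/mol, is of the first third; for related steps textbooks know this direction, the more downhill the earlier the saddle point, as the Hammond postulate. Over the steps of this step's class the bond in C9-C8's place is the further along at the saddle point in 0 of every 100, the one in C6-C4's place in 97; in 3 the two are level or no call can be made; in this step C6-C4 is the further along. In this step's class the bonds have come within 13 points of the class's median in eight of ten or more of the steps: so much to allow for on a next step of the class; less far the more downhill that next step is.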